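`Fc1ccccc1[C:6]#[N+:9][O-:2].C[C:4](C)=[CH2:5]`

Two bonds have to be made: C6-C4 forms between the nitrile oxide carbon and the substituted alkene carbon, and O2-C5 forms between the oxide oxygen and the methylene end. As drawn, no bond is cut outright. The triple bond C6-N9 drops to a double bond, and the double bond C4-C5 drops to a single bond.

The reactants are `Fc1ccccc1[C:6]#[N+:9][O-:2]`, whose C6 carries the fluorophenyl ring and whose N9 and O2 carry the formal positive and negative charge, and `C[C:4](C)=[CH2:5]`, whose C4 bears two methyl groups while C5 bears only hydrogen atoms. In the product `C[C:4]1(C)[C:6](c2ccccc2F)=[N:9][O:2][CH2:5]1` the formal charges are gone, the quaternary C4 stands next to C6, and C5 is bound to O2. At the saddle point the reacting atoms C6, N9, O2, C5 and C4 form a ring of five atoms. The saddle point, the reactants and the product were optimised at B3LYP-D3(BJ)/def2-SVP; every other level enters as a single point on those geometries.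

How high is the barrier at the level of the geometries, and what do the other levels make of the same step? A convention comes before any answer: what follows is electronic energy at B3LYP-D3(BJ)/def2-SVP in the gas phase wherever nothing else is named, with each barrier counted from the separated molecules. For the approach of the two molecules the calculation gives a 12.8 kcal/mol barrier in electronic energy above the separated molecules at B3LYP-D3(BJ)/def2-SVP in the gas phase. The single points at the second level yield a 22.0 kcal/mol barrier in electronic energy above the separated molecules at B3LYP/def2-SVP//B3LYP-D3(BJ)/def2-SVP in the gas phase. The third level assigns the step a 16.1 kcal/mol barrier in electronic energy above the separated molecules at M06-2X/6-31G(d)//B3LYP-D3(BJ)/def2-SVP in the gas phase.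

How much energy does the ring closure set free? At the level of the geometries the step has a -39.7 kcal/mol reaction energy in electronic energy between the separate, relaxed molecules of the two sides at B3LYP-D3(BJ)/def2-SVP in the gas phase. The second level returns a -31.2 kcal/mol reaction energy in electronic energy between the separate, relaxed molecules of the two sides at B3LYP/def2-SVP//B3LYP-D3(BJ)/def2-SVP in the gas phase. From the third level comes a -50.4 kcal/mol reaction energy in electronic energy between the separate, relaxed molecules of the two sides at M06-2X/6-31G(d)//B3LYP-D3(BJ)/def2-SVP in the gas phase.

How large are the shifts of the barrier against the geometries' own level? For the second level, in electronic energy in the gas phase, the change from B3LYP-D3(BJ)/def2-SVP to B3LYP/def2-SVP//B3LYP-D3(BJ)/def2-SVP raises the barrier, counted from the separated molecules, by 9.2 kcal/mol. For the third level, in electronic energy in the gas phase, the change from B3LYP-D3(BJ)/def2-SVP to M06-2X/6-31G(d)//B3LYP-D3(BJ)/def2-SVP raises the barrier, counted from the separated molecules, by 3.3 kcal/mol.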